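`O=[S:4]1(=O)[CH2:3][CH:5]=[CH:10][CH:9]=[CH:6][C:7]1(c1ncco1)c1ncco1`

Notes to self on this one. Two bonds have to break, C3-S4 and C7-S4, and the drawing shows no new bond between atoms that start apart. Everything else is a shift of double bonds along the carbon chain.

Here is the step as drawn: `O=[S:4]1(=O)[CH2:3][CH:5]=[CH:10][CH:9]=[CH:6][C:7]1(c1ncco1)c1ncco1>>O=[S:4]=O.c1coc([C:7](c2ncco2)=[CH:6]/[CH:9]=[CH:10]\[CH:5]=[CH2:3])n1`. As drawn, from left to right, this step is a cheletropic loss of sulfur dioxide from a 2,7-dihydrothiepine 1,1-dioxide to a hexa-1,3,5-triene whose middle double bond is cis along the chain.

The reactant ring has seven atoms, six carbons and one sulfur, and the sulfur carries two oxygens. Walk around it from the sulfur. S4 is bonded to C3, a methylene carbon. C3 is joined to C5, C5 is double-bonded to C10, C10 is joined to C9, C9 is double-bonded to C6, C6 is joined to C7, and C7 is bonded to S4. C7 has no hydrogen: it carries two identical five-membered rings, each holding one nitrogen and one oxygen, and each attached through the carbon that lies between those two heteroatoms.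

On the other side of the arrow the carbon chain runs open from C3 to C7. C3-C5, C10-C9 and C6-C7 rise to double bonds. C5-C10 and C9-C6 drop to single bonds. C10-C9 is the middle double bond of the chain, and S4 leaves with both its oxygens as a separate molecule. C7 is the chain terminus carrying both five-membered rings, and C3 is the bare methylene terminus.

Two conventions for the numbers from here on. Energies are given in electronic energy at B3LYP-D3(BJ)/def2-SVP in the gas phase, unless something else is named, and a barrier is counted from the minimum at the reactant end of the path. By bond order is meant the Wiberg bond order in the IAO basis.

The atoms to watch are S4 and its two neighbours, C3 and C7. 51% into the stretch of the path in which the bonds change, the electronic energy at B3LYP-D3(BJ)/def2-SVP in the gas phase stands at 11.4 kcal/mol above the minimum at the reactant end of the path; C3-S4 is 2.13 Å long (bond order 0.45), C7-S4 is 2.51 Å long (0.20).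

Where does the transition state lie? The transition state lies at 55% of the stretch of the path in which the bonds change. How high is it? The climb comes out as a barrier of 11.6 kcal/mol in electronic energy above the minimum at the reactant end of the path at B3LYP-D3(BJ)/def2-SVP in the gas phase. Beside it stands a barrier of 28.3 kcal/mol in electronic energy above the minimum at the reactant end of the path at ωB97M-V/def2-TZVP//B3LYP-D3(BJ)/def2-SVP in the gas phase. The path has a single stage.

How far have the two breaking bonds come at the transition state? The two breaking bonds have made 60% of their change in bond order at the transition state, on average: by that measure (under 40% early, over 60% late) it is central; where it lies on the way, in per cent of the stretch, is another measure.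

Now C3-S4 and C7-S4 once more. 98% into the stretch of the path in which the bonds change, the electronic energy at B3LYP-D3(BJ)/def2-SVP in the gas phase stands at 3.6 kcal/mol above the minimum at the reactant end of the path; C3-S4 is 2.67 Å long (bond order 0.09), C7-S4 is 2.85 Å long (0.02). At 98% of that stretch the path is not yet at its end: the energy there lies 4.7 kcal/mol above the minimum at the product end of the path. The step comes with a -1.1 kcal/mol reaction energy in electronic energy between the minima at the two ends of the path at B3LYP-D3(BJ)/def2-SVP in the gas phase. For steps of this kind the more reliable ωB97M-V/def2-TZVP puts the reaction energy about 10 kcal/mol higher than B3LYP-D3(BJ)/def2-SVP does, which would make it about +9 kcal/mol for this step. In electronic energy the step is therefore uphill, not downhill.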